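Which bonds have to be made and broken, between which labelled atoms, to go from left to right in `C[C:6]#[N+:5][CH-:7]/[C:1](C(F)F)=[N:8]/C>>C[c:6]1[n:5][cH:7][c:1](C(F)F)[n:8]1C`?

As drawn, from left to right, this step is a ring closure of a C-imidoyl nitrile ylide to an imidazole.

The bond to be made is C6-N8, which joins the nitrile carbon of the ylide to the imidoyl nitrogen. No bond has to be broken outright. The left side is an open chain of five atoms in the order C6, N5, C7, C1, N8: C6 is triple-bonded to N5, N5 and C7 are joined by a single bond, C7 and C1 likewise, and C1 is double-bonded to N8. N5 carries a formal positive charge and C7 a formal negative charge, and the ylide is neutral overall. The right side is an imidazole, a five-membered ring closed by C6-N8, and it carries no formal charges. Drawn with localised bonds, this ring has C6-N5 as a double bond in place of the triple bond, C7-C1 rises to a double bond, and C1-N8 drops to a single bond. C6 and N8 each carry a methyl group, C1 carries a difluoromethyl group, and C7 carries one hydrogen.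

Both levels are run on one set of geometries, from B3LYP-D3(BJ)/def2-SVP; the energies are electronic, in the gas phase; by reaction energy is meant the difference between the reactant and the product, each at its lowest located minimum. From B3LYP-D3(BJ)/def2-SVP to B3LYP-D3(BJ)/def2-TZVP this step's reaction energy goes from -65.2 kcal/mol to -62.6 kcal/mol: a shift of +2.6 kcal/mol. Over 43 counted steps of this class, shifts run from +2.6 kcal/mol to +3.6 kcal/mol in eight cases of ten, with a median of +3.0 kcal/mol; among those counted, this step lies at the lower end of that span. Given a further step of the class, the class's rule gives that step's reaction energy at B3LYP-D3(BJ)/def2-TZVP as the one at B3LYP-D3(BJ)/def2-SVP plus 3.0 kcal/mol, give or take 0.6 kcal/mol, as far as that span reaches from the median; the margin tells how well the one level can stand in for the other in this class, not how accurate either is. For this step the rule yields -65.2 kcal/mol plus 3.0 kcal/mol, that is -62.2 kcal/mol; the value computed at B3LYP-D3(BJ)/def2-TZVP is -62.6 kcal/mol; the difference, 0.4 kcal/mol, is inside the margin. On the same geometries the more reliable ωB97M-V/def2-TZVP gives this step a reaction energy of -72.1 kcal/mol.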